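The nitro member: `C[C:5]1=[N+:8]([O-:3])CCC1.C/[CH:1]=[CH:6]/[N+](=O)[O-]>>C[C@:5]12CCC[N:8]1[O:3][C@@H:1](C)[C@@H:6]2[N+](=O)[O-]`. The formyl member: `C[C:5]1=[N+:8]([O-:3])CCC1.C/[CH:1]=[CH:6]/C=O>>C[C@@:5]12CCC[N:8]1[O:3][C@H:1](C)[C@H:6]2C=O`. Taken from left to right as drawn, each of the two reactions is a 1,3-dipolar cycloaddition of a nitrone to an alkene.

In both members the left-hand side holds the same nitrone, a five-membered ring with a methyl group on the carbon end of its double bond. In that nitrone C5 carries the methyl group and is double-bonded to N8, which bears O3; N8 has a positive formal charge and O3 a negative one. Its partner in each member is an alkene with the double bond C6-C1, where C1 bears a methyl group and C6 the group that varies. The right-hand side of each member is one molecule with two five-membered rings sharing one bond. Two bonds form, C5-C6 and O3-C1. C5-N8 drops to a single bond, C6-C1 drops to a single bond, and the formal charges on N8 and O3 are gone. The shared bond is C5-N8, and the new ring runs through C5, C6, C1, O3 and N8. The one group changed is the substituent on C6: a nitro group in the nitro member, a formyl group in the formyl member. On the left-hand side it sits directly on the alkene carbon C6. On the right-hand side it sits on that same atom, now a ring carbon bonded to C5 and C1.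

Reactants and products keep the structures optimised at B3LYP-D3(BJ)/def2-SVP, where their harmonic frequencies are computed as well; the reaction energies compared come from the single level B3LYP-D3(BJ)/def2-SVP, for the gas phase; for both members the reaction energy is taken between the separate, relaxed molecules of the two sides, right-hand side less left-hand side; lower means further towards the negative; at 1.0 kcal/mol or less apart, two reaction energies are too close to call; free energy is meant at 298.15 K, with each molecule as an ideal gas at 1 atm; a product that is one molecule has less free motion than the two reactants had, and only the free energy counts that loss of entropy. For the reaction energy in electronic energy the calculation returns -25.6 kcal/mol for the nitro member and -20.3 kcal/mol for the formyl member; the two differ by 5.3 kcal/mol, with the nitro member the lower. The reaction energies in free energy are -6.8 kcal/mol (the nitro member) and -2.1 kcal/mol (the formyl member), so that the nitro member lies 4.7 kcal/mol lower. The difference, the formyl member's reaction energy less the nitro member's, is what a formal exchange would cost or give: the formyl member's reaction forwards together with the nitro member's backwards. On going from electronic energy to free energy the reaction energy of the nitro member shifts by +18.8 kcal/mol, the one of the formyl member by +18.2 kcal/mol; the difference between the two changes by 0.6 kcal/mol, from +5.3 kcal/mol to +4.7 kcal/mol. From 654 reactions of this class 542 pairs were formed and counted: signs aside, the median is 17.4 kcal/mol for a reaction energy's shift and 0.5 kcal/mol for a difference's change, and 1.0 kcal/mol bounds the change in eight pairs out of ten; a lower member is named in electronic energy in 389 pairs; in free energy that member stays lower in 361, gives way in none, and the call is too close in 28; this pair is one of the pairs counted for the class. In the case of one more pair from this class, the difference in electronic energy is kept as the estimate in free energy, with 1.0 kcal/mol either way covering eight cases out of ten; the ranking is kept in 361 of 389 ranked pairs; one reaction energy alone shifts by 17.4 kcal/mol in the median, at least double the 0.5 kcal/mol of a difference; the counts compare one setting with the other and give no verdict on the harmonic treatment. For this pair the rule is off by 0.6 kcal/mol, a miss within the 1.0 kcal/mol that covers eight pairs in ten; the ranking is the same both times: the nitro member lies lower in electronic energy and in free energy.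

How often such an estimate holds was counted on some computed cases of the class; for further cases it may hold less often.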